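Forecast versus calculation, imine insertion step, notes to self. On seeing the structures the forecaster thought of an insertion: an imine wedging itself into a carbon-carbon single bond next to a carbonyl group.

What the drawing shows. Partner A is `C=[C:3](C)[C:7](=O)NO`, which bears C3 and C7, and partner B is `[CH2:5]=[NH:1]`, which bears N1 and C5. The labelled reaction is `[NH:1]=[CH2:5].C=[C:3](C)[C:7](=O)NO>>C=[C:3](C)[CH2:5][NH:1][C:7](=O)NO`. C7 is the carbonyl carbon and carries the hydroxylamine nitrogen. C3 is the alkene carbon that bears the methyl group. In the product `C=[C:3](C)[CH2:5][NH:1][C:7](=O)NO` the imine unit stands between these two atoms. N1-C7 forms, C5-C3 forms, C7-C3 breaks. C5-N1 is drawn double in the imine and drops to a single bond in the product. The reacting atoms C3, C7, N1 and C5 form a ring of four atoms at the transition state.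

Now the forecaster's chain of thought, shortened. The forecaster reasoned that four atoms exchanging partners in so small a ring would overlap poorly. It thought the carbonyl carbon electrophilic enough that the lone pair on nitrogen could start bonding to it at the outset. That attack was expected to push negative charge onto the alkenyl carbon. The forecaster judged this carbon a poor place for such charge, and it thought the methyl group would make matters slightly worse. The imine carbon should be able to accept the charge, but the forecaster argued that delivery across the small ring would be costly. The forecaster concluded that the barrier should lie above what pericyclic reactions usually ask for. On geometry, the forecaster assumed that the alkenyl fragment would have to be almost released for the imine carbon to capture it, so the breaking bond should be strongly stretched. The new bond from nitrogen to the carbonyl carbon was expected to be close to made, since the forecaster pictured the nucleophilic attack as opening the sequence. Making and breaking were each thought to stand about midway, so the forecaster expected a central transition state.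

On to the calculated saddle point, geometry before energy. The bond from nitrogen comes up as the opening item: the optimised structure has N1-C7 measuring 1.55 Å at the transition state, against N1-C7 measuring 1.36 Å at the product end of the path. The blind forecast of 1.70 Å for N1-C7 at the transition state came out 0.15 Å too long, which counts as a hit. For the bond that has to go, the reference is C7-C3 measuring 1.51 Å at the reactant end of the path, and the saddle point has C7-C3 measuring 1.75 Å at the transition state. On this stretch, the forecast of 2.05 Å for C7-C3 came out 0.30 Å too long. The remaining ring bond appears with C5-C3 measuring 1.92 Å, on its way to C5-C3 measuring 1.51 Å at the product end of the path.

Next question: how far has each bond come? A note on definitions: bond orders are Wiberg bond orders in the IAO basis and charges are IAO charges, at B3LYP-D3(BJ)/def2-SVP. In these terms, N1-C7 has made 66% of its change in bond order at the transition state. Further, C5-C3 has made 46% of its change in bond order, and C7-C3 has made 34% of its change in bond order. The imine bond itself stands at a C5-N1 bond order of 1.29. Over the whole set, the three forming and breaking bonds have made 49% of their change in bond order on average. Where that places the saddle point along the path: the blind forecast that the transition state would be central holds: the transition state is central.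

Two side notes on the course of events and on electrons. Along the path the bonds change in one stage, and along the path N1-C7 changes before C7-C3. Between the fragments, partner B has given up 0.19 e of charge at the transition state.

Finally the height of the saddle point. The convention for my energies: what follows is electronic energy at M06-2X/def2-TZVP on geometries from B3LYP-D3(BJ)/def2-SVP in the gas phase wherever nothing else is named, with each barrier counted from the separated molecules. On the geometry level itself I find a barrier of 64.8 kcal/mol in electronic energy above the separated molecules at B3LYP-D3(BJ)/def2-SVP in the gas phase. A second check yields a barrier of 67.5 kcal/mol in electronic energy above the separated molecules at ωB97M-V/def2-TZVP//B3LYP-D3(BJ)/def2-SVP in the gas phase. The reference value for these notes is a barrier of 67.1 kcal/mol in electronic energy above the separated molecules at M06-2X/def2-TZVP//B3LYP-D3(BJ)/def2-SVP in the gas phase. The blind forecast of 45.0 kcal/mol for the barrier in electronic energy above the separated molecules at M06-2X/def2-TZVP//B3LYP-D3(BJ)/def2-SVP in the gas phase came out 22.1 kcal/mol too low.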